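As drawn, the reactant `[H]/N=[C:7](/[N:6]=[CH:9]\[CH:5]=N\[H])[NH:2]C` is an open chain: an aldimine carbon joined to a second imine carbon, whose nitrogen is bound to an amidine carbon that also carries an imino group and a methylamino group. The product is `[H]/N=[C:5](/[CH2:9][N:6]=[C:7]=N)[NH:2]C`. On the way there C9-H5 and N2-C5 form, while C5-H5 and N2-C7 break, and the reacting atoms close a ring of six at the transition state.

The IAO charges on the named atoms, at B3LYP-D3(BJ)/def2-SVP, in e, each at the reactant end of the path, at the transition state and at the product end: H5 0.14, 0.01, 0.14; C5 0.01, 0.16, 0.25; N2 -0.33, -0.19, -0.33; C7 0.33, 0.31, 0.33; N6 -0.28, -0.37, -0.31; C9 0.06, 0.02, -0.15. N2 is the nitrogen of the methylamino group and H5 is the hydrogen on the aldimine carbon at the chain's end; at the transition state N2 is more positive than at the reactant end of the path, by 0.14 e, and than at the product end, by 0.14 e; at the transition state H5 is more negative than at the reactant end of the path, by 0.13 e, and than at the product end, by 0.13 e. C5 is that aldimine carbon, the atom to which the methylamino nitrogen becomes attached, and the two largest shifts toward positive charge among the named atoms on the way to the transition state are C5's and N2's: 0.15 e and 0.14 e.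

Again reactant end, transition state, product end of the path: the Wiberg orders (IAO basis, at B3LYP-D3(BJ)/def2-SVP) of the bonds that change: C9-H5 0.00, 0.32, 0.94; N2-C5 0.00, 0.74, 1.17; C5-H5 0.91, 0.41, 0.00; N2-C7 1.17, 0.75, 0.00; C7-N6 1.04, 1.30, 1.95; C9-N6 1.84, 1.42, 0.98. The migration of the methylamino group from C7 to C5 and the passage of H5 from C5 to its neighbour C9 take place in the same step, and at the transition state N2-C5, which forms, has gone through 63% of its change in bond order, the most among the bonds that form or break, and C9-H5, which forms, through 34%, the least. Over the bonds that form or break (C9-H5, N2-C5, C5-H5 and N2-C7), and not over those that only change their order, the synchronicity at the transition state comes to 0.83; at 1 all of them would have gone through the same share of their change in bond order. Added up over the changing bonds that end at one atom, the Wiberg orders at the reactant end of the path, at the transition state and at the product end come to: N2 (N2-C5 and N2-C7): 1.17, 1.49, 1.17, highest at the transition state; H5 (C9-H5 and C5-H5): 0.91, 0.73, 0.94, lowest at the transition state; C5 (N2-C5 and C5-H5): 0.91, 1.15, 1.17, at the transition state neither lowest nor highest by as much as 0.10. Highest at the transition state, by 0.10 or more against both ends, in 97, neither highest nor lowest by that much in 2, lowest in 1: that is how the sum of the orders of an atom's changing bonds stands in every 100 labelled nitrogen and oxygen atoms, in the steps computed for this set as this one was, that have two or more such bonds and are more positive at the transition state than at either end of the path; N2 is among the 97 with the highest sum at the transition state. For this double migration along the chain, of H5 and of the methylamino group, the calculation gives a 72.9 kcal/mol barrier in electronic energy above the minimum at the reactant end of the path at ωB97M-V/def2-TZVP//B3LYP-D3(BJ)/def2-SVP in the gas phase.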